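`c1cncc([N+:11]#[C-:5])c1.Cl[c:10]1[n:1][n:9][c:3](Cl)[n:2][n:7]1`

Start with what you can read off the drawing, everyone. A chlorine sits on each of the ring carbons C10 and C3. C10 lies between N1 and N7, and C3 lies between N9 and N2. In the other molecule, the terminal carbon C5 is bound to N11 alone, and N11 carries the pyridine ring. Here is the step as drawn: `c1cncc([N+:11]#[C-:5])c1.Cl[c:10]1[n:1][n:9][c:3](Cl)[n:2][n:7]1>>Cl[C@:10]12[C:5](=[N:11]c3cccnc3)[C@:3](Cl)([N:9]=[N:1]1)[N:2]=[N:7]2`. What has to happen? C5-C10 and C5-C3 form, so both new bonds close at one carbon. In the product, N7-N2 and N9-N1 are drawn as double bonds, and C5 carries a double bond to N11.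

The step drawn here, read from left to right, is a [4+1] cycloaddition of an isocyanide to a 1,2,4,5-tetrazine.

How high should the climb be? The forecaster pictured the ring as already very electron-poor. The forecaster reasoned that the two chlorines would make C10 and C3 still more electrophilic toward the lone pair of C5. It expected the pyridine ring on N11 to dampen that lone pair and keep the barrier from being negligible. And where should the step end? The forecaster argued that two strong carbon-carbon bonds would outweigh two lost pi bonds and the stabilization of the ring. It expected the bicyclic skeleton to temper that gain, but it still expected a clearly exothermic result.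

Now let us turn to the energies. Here the level is ωB97M-V/def2-TZVP//B3LYP-D3(BJ)/def2-SVP in the gas phase, energies are told in electronic energy and a barrier is measured from the separated molecules, save where something else is named. For this saddle point the calculation gives a 14.9 kcal/mol barrier at ωB97M-V/def2-TZVP//B3LYP-D3(BJ)/def2-SVP in the gas phase, in electronic energy, above the separated molecules. The blind forecast of 14.0 kcal/mol for the barrier in electronic energy above the separated molecules at ωB97M-V/def2-TZVP//B3LYP-D3(BJ)/def2-SVP in the gas phase turned out 0.9 kcal/mol too low, which counts as a hit.

But is that the only number you could call the barrier? Zero-point energy is the vibrational energy that a molecule keeps even at absolute zero. Include it and you reach a 15.8 kcal/mol barrier at ωB97M-V/def2-TZVP//B3LYP-D3(BJ)/def2-SVP in the gas phase, in electronic energy with zero-point energy, above the separated molecules.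

What about enthalpy? You now have a 15.5 kcal/mol barrier at ωB97M-V/def2-TZVP//B3LYP-D3(BJ)/def2-SVP in the gas phase, in enthalpy, above the separated molecules.

And free energy? Here you find a 27.0 kcal/mol barrier at ωB97M-V/def2-TZVP//B3LYP-D3(BJ)/def2-SVP in the gas phase, in free energy (harmonic, 1 atm), above the separated molecules. Change the treatment of the low modes and you arrive at a 28.6 kcal/mol barrier at ωB97M-V/def2-TZVP//B3LYP-D3(BJ)/def2-SVP in the gas phase, in free energy (low modes after Grimme, 1 atm), above the separated molecules. Change the standard state and you have a 25.1 kcal/mol barrier at ωB97M-V/def2-TZVP//B3LYP-D3(BJ)/def2-SVP in the gas phase, in free energy (harmonic, 1 M), above the separated molecules.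

What do other levels of theory make of the same geometries? With the saddle point and the minima on both sides kept as optimised at B3LYP-D3(BJ)/def2-SVP, the barrier in electronic energy above the separated molecules in the gas phase comes to 10.5 kcal/mol at B3LYP-D3(BJ)/def2-SVP, 8.4 kcal/mol at PBE0-D3(BJ)/def2-TZVP, 13.4 kcal/mol at ωB97X-D/6-311+G(d,p), 12.8 kcal/mol at ωB97X-D/def2-SVP and 14.9 kcal/mol at ωB97M-V/def2-TZVP.

And a surrounding medium? Going from the gas phase to the SMD (solvation model based on density) continuum model of acetonitrile at B3LYP-D3(BJ)/def2-SVP, in electronic energy, raises the barrier, counted from the separated molecules, by 1.4 kcal/mol.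

So where does the step lead? The step has a -6.2 kcal/mol reaction energy at ωB97M-V/def2-TZVP//B3LYP-D3(BJ)/def2-SVP in the gas phase, in electronic energy, between the separate, relaxed molecules of the two sides. The blind forecast of -22.0 kcal/mol for the reaction energy in electronic energy between the separate, relaxed molecules of the two sides at ωB97M-V/def2-TZVP//B3LYP-D3(BJ)/def2-SVP in the gas phase turned out 15.8 kcal/mol too low. It also has a 0.2 kcal/mol reaction energy at ωB97M-V/def2-TZVP//B3LYP-D3(BJ)/def2-SVP in the gas phase, in electronic energy, between the minima at the two ends of the path.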